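`CC[C@H:3]1[C:9](=O)[CH:5]=[C:4]1c1ccccc1>>CC/[CH:3]=[C:4](/c1ccccc1)[CH:5]=[C:9]=O`

`O=[C:9]1[CH:5]=[C:4](c2ccccc2)[C@@H:3]1C(F)(F)F>>O=[C:9]=[CH:5]/[C:4](c1ccccc1)=[CH:3]\C(F)(F)F`

One class holds both reactions shown: taken from left to right as drawn, either one is an electrocyclic ring opening of a cyclobutenone to a vinylketene.

One swap separates the two: the ethyl member has an ethyl group on C3, and the trifluoromethyl member has a trifluoromethyl group on that same atom. Everything else I note here goes for both reactions.

Left-hand side: a cyclobutenone, with C3, C4, C5 and C9 making up the four-membered ring. C9 is the ring carbonyl carbon, C4 and C5 share the ring double bond, and C4 bears the phenyl group. C3 bears the varied group and one hydrogen, and it is bonded to both C4 and C9.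

Right-hand side: a vinylketene, an open chain in the order C3, C4, C5, C9, with the carbonyl oxygen at the far end, on C9. The four-membered ring is gone.

Bond changes, read off the two drawings: C9-C3 breaks. C4-C3 rises to a double bond. C9-C5 rises to a double bond, which gives the ketene unit. C5-C4 drops to a single bond.

Where the varied group sits: directly on C3 on each side, so it stands on an atom whose bonds change. On the left, that atom is the ring carbon at one end of the breaking bond. On the right, it is the carbon at the outer end of the new double bond to C4. The bonds within the group itself are drawn alike on both sides.

Neither the kind of energy nor the level changes: each number is an electronic reaction energy at B3LYP-D3(BJ)/def2-SVP; the four numbers rest on the structures optimised in the gas phase; for both members the reaction energy is taken between the reactant and the product, each at its lowest located minimum, right-hand side less left-hand side; lower means more negative or less positive, and a lower member is named only where the two differ by more than 1.0 kcal/mol.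

In the gas phase the reaction energy of the ethyl member is 2.0 kcal/mol and that of the trifluoromethyl member 0.9 kcal/mol; the two differ by 1.1 kcal/mol, with the trifluoromethyl member the lower.

The ethyl member's reaction energy in a conductor-like polarizable continuum model of acetonitrile amounts to 4.7 kcal/mol, the trifluoromethyl member's to 3.5 kcal/mol, so that the trifluoromethyl member lies 1.2 kcal/mol lower.

On paper, the trifluoromethyl member's reaction forwards and the ethyl member's backwards add up to an exchange, whose energy is the trifluoromethyl member's reaction energy less the ethyl member's.

Putting the conductor-like model of acetonitrile in place of the gas phase shifts the ethyl member's reaction energy by +2.7 kcal/mol and the trifluoromethyl member's by +2.6 kcal/mol; that takes the difference from -1.1 kcal/mol to -1.2 kcal/mol: a change of 0.1 kcal/mol.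

For 275 pairs from 256 reactions of the class, one reaction energy shifts by 1.8 kcal/mol and a pair's difference by 0.5 kcal/mol (median sizes); in eight pairs out of ten the difference changes by 1.0 kcal/mol at most; for the 198 pairs that can be ranked in the gas phase, the ranking in the conductor-like model of acetonitrile is the same in 184, reversed in none and too close to call in 14; this pair is part of that count.

If the pair is a new one of this class, the difference in the gas phase is kept as the estimate in the conductor-like model of acetonitrile, with 1.0 kcal/mol either way covering eight cases out of ten; the lower member stays the lower in 184 of 198 pairs that can be ranked; single reaction energies are shifted at least twice as much, 1.8 kcal/mol against 0.5 kcal/mol in the median; whether the continuum model is right in itself, these counts do not say.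

For this pair the rule is off by 0.1 kcal/mol, a miss within the 1.0 kcal/mol that covers eight pairs in ten; in the gas phase as in the conductor-like model of acetonitrile, the lower reaction energy belongs to the trifluoromethyl member.

How often such an estimate holds was counted on some computed cases of the class; for further cases it may hold less often.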